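`FC(F)[C:1]#[N+:5][S-:4].C/[N:6]=[CH:8]/CC(F)F`

The bonds to make are C1-N6 and S4-C8, in the reaction as drawn for the difluoromethyl member: `FC(F)[C:1]#[N+:5][S-:4].C/[N:6]=[CH:8]/CC(F)F>>C[N:6]1[C:1](C(F)F)=[N:5][S:4][C@@H:8]1CC(F)F`. No atom pair comes apart as drawn. C1-N5 goes from triple to double, and N6-C8 drops to a single bond. Reading the left side: C1, N5 and S4 form a chain in one partner, with a formal plus on N5 and a formal minus on S4. N6 and C8 are the two ends of the double bond in the other partner. Each product as drawn holds a five-membered ring. Going round it: C1, N5, S4, C8, N6, and back to C1. In that ring C1 keeps its group and has a double bond to N5, S4 sits between N5 and C8, and C8 carries the chain it started with.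

The second partner is the same in all four members: `C/[N:6]=[CH:8]/CC(F)F`, with a methyl group on N6 and, on C8, a two-carbon chain that ends in two fluorines. The first partner is what varies. Beside `FC(F)[C:1]#[N+:5][S-:4]` of the difluoromethyl member stand `N#CC[C:1]#[N+:5][S-:4]` of the cyanomethyl member, `C[C:1]#[N+:5][S-:4]` of the methyl member and `FC(F)(F)[C:1]#[N+:5][S-:4]` of the trifluoromethyl member. The varied group sits directly on C1, the carbon that takes up N6, and two bonds from S4 along the chain. In every member a carbon is what binds to C1. Sorted by what that carbon carries: fluorines in the difluoromethyl and trifluoromethyl members, a cyano group at the end of one extra carbon in the cyanomethyl member, and hydrogens alone in the methyl member. The ring atoms and the bonds to be made stay the same across the four.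

What is open, then? How high is each barrier, how much energy comes out overall, how long are the new bonds at the saddle point, and where does charge sit there? Which of these changes from member to member along with the barrier?

A note for reading every energy below: unless something else is named, an energy here is an electronic energy at ωB97M-V/def2-TZVP on geometries from B3LYP-D3(BJ)/def2-SVP in the gas phase and a barrier is counted from the separated molecules. The calculation ranks the members in rising order of the barrier in electronic energy above the separated molecules at ωB97M-V/def2-TZVP//B3LYP-D3(BJ)/def2-SVP in the gas phase: the trifluoromethyl member, -2.1 kcal/mol, and the cyanomethyl member, -1.3 kcal/mol, about the same; the difluoromethyl member, 0.4 kcal/mol; the methyl member, 2.1 kcal/mol. Between them the barriers span a range of 4.2 kcal/mol between the lowest and the highest value of the barrier in electronic energy above the separated molecules at ωB97M-V/def2-TZVP//B3LYP-D3(BJ)/def2-SVP in the gas phase in the series.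

First quantity to hold beside that: what about the overall energy change from the two partners to the ring? Computed, the members stand in rising order of the reaction energy in electronic energy between the separate, relaxed molecules of the two sides at ωB97M-V/def2-TZVP//B3LYP-D3(BJ)/def2-SVP in the gas phase: the difluoromethyl member, -56.1 kcal/mol, and the cyanomethyl member, -55.9 kcal/mol, and the trifluoromethyl member, -55.8 kcal/mol, about the same; the methyl member, -48.2 kcal/mol.

Now the saddle point itself. For the charges and anything on bond progress: the charges are IAO charges and the bond orders are of Wiberg's kind, in the IAO basis, at B3LYP-D3(BJ)/def2-SVP. How far along is the transition state in each member? Here the transition state is early in all four members.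

Next question: how long are the two new bonds at that point? In rising order of the length of S4-C8 at the transition state: the cyanomethyl member, 2.90 Å, and the methyl member, 2.91 Å, and the difluoromethyl member, 2.92 Å, about the same; the trifluoromethyl member, 3.40 Å. For the other new bond, the optimised structures have C1-N6 at 2.01 Å at the transition state of the trifluoromethyl member and C1-N6 at 2.04 Å at the transition state of the cyanomethyl member. Alongside these stand C1-N6 at 2.07 Å at the transition state of the difluoromethyl member and C1-N6 at 2.06 Å at the transition state of the methyl member.

Then charge, one atom at a time, beginning at the end of the chain that carries the formal minus as drawn. In rising order of the charge on S4 at the transition state: the methyl member, -0.14 e; the trifluoromethyl member, -0.11 e, and the cyanomethyl member, -0.10 e, about the same; the difluoromethyl member, -0.05 e. Does the charge on S4 at the transition state go along with the barrier?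

Among the four members, in three of the five pairs that differ in both, the lower barrier in electronic energy above the separated molecules at ωB97M-V/def2-TZVP//B3LYP-D3(BJ)/def2-SVP in the gas phase goes with the less negative charge on S4 at the transition state, in the other two with the more negative: the two do not go one way together.

Next comes the carbon that carries the varied group. In rising order of the charge on C1 at the transition state: the trifluoromethyl member, 0.07 e; the difluoromethyl member, 0.10 e; the cyanomethyl member, 0.16 e, and the methyl member, 0.18 e, about the same. Does the charge on C1 at the transition state go along with the barrier?

Among the four members, in three of the four pairs that differ in both, the lower barrier in electronic energy above the separated molecules at ωB97M-V/def2-TZVP//B3LYP-D3(BJ)/def2-SVP in the gas phase goes with the less positive charge on C1 at the transition state, in the other one with the more positive; in one further pair the barrier differs though that charge does not.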